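The forecaster reasoned from `CO[C:8](=O)[CH-:9]S(C)(=O)=O.CC(C)=C[CH:3]=[O:2]>>CO[C:8](=O)[C@H:9](S(C)(=O)=O)[C@H:3](C=C(C)C)[O-:2]` that the anionic carbon C9 would attack the carbonyl carbon C3 and that the carbonyl electrons would move onto O2. As drawn, from left to right, this step is a 1,2-addition of a nucleophile to the carbonyl group of an unsaturated carbonyl compound. Partner A is `CO[C:8](=O)[CH-:9]S(C)(=O)=O`, which bears C8 and C9, and partner B is `CC(C)=C[CH:3]=[O:2]`, which bears O2 and C3. Partner A bears its formal negative charge on C9, which stands between the ester carbon C8 and the sulfur of the methylsulfonyl group. In partner B, C3 is the aldehyde carbon, double-bonded to O2 and joined to a carbon-carbon double bond whose other carbon holds two methyl groups. The product keeps that double bond, and it has a new C9-C3 bond and a formal negative charge on O2. C9 and C3 are both stereocentres in the product as drawn.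

The forecaster thought that the charge on C9 would be shared with the ester group and the sulfonyl oxygens. It reasoned that C9 would therefore be a soft and reluctant donor. Pyramidalizing C9 should cost energy as well. The forecaster judged the electrophile to be deactivated too. Conjugation with the dimethyl-substituted alkene was thought to push electron density into the carbonyl and to make C3 a weaker electrophile than the carbon of a saturated aldehyde. Both features should raise the barrier above that of a simple enolate adding to a saturated aldehyde. A strong new sigma bond and charge placed on an electronegative oxygen should still help the addition. The forecaster concluded with one figure for the barrier and one for the forming C9-C3 distance. It pictured a central transition state.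

Now the calculation. The level is ωB97M-V/def2-TZVP//B3LYP-D3(BJ)/ma-def2-SVP (with p functions on hydrogen) in a conductor-like polarizable continuum model of dimethyl sulfoxide, the energies are given in electronic energy and a barrier is counted from the separated molecules, unless something else is named; the geometries were optimised in that medium too. Three questions lie ahead: how high the barrier is, how long the forming bond is at the saddle point, and how far the bonds have come there. The frontier orbitals of the separated molecules open the account, with the HOMO of partner A at -5.5 eV at B3LYP-D3(BJ)/ma-def2-SVP (with p functions on hydrogen) and the LUMO of partner A at 0.2 eV at B3LYP-D3(BJ)/ma-def2-SVP (with p functions on hydrogen). The same two orbitals of the other molecule appear as the HOMO of partner B at -7.2 eV at B3LYP-D3(BJ)/ma-def2-SVP (with p functions on hydrogen) and the LUMO of partner B at -2.0 eV at B3LYP-D3(BJ)/ma-def2-SVP (with p functions on hydrogen). The gap from the HOMO of partner A to the LUMO of partner B at B3LYP-D3(BJ)/ma-def2-SVP (with p functions on hydrogen), 3.5 eV, is smaller than the gap from the HOMO of partner B to the LUMO of partner A at B3LYP-D3(BJ)/ma-def2-SVP (with p functions on hydrogen), 7.4 eV.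

The path has a single stage. The saddle point on that path has a single imaginary frequency of 382i cm-1. The climb to it comes out as a 10.3 kcal/mol barrier in electronic energy above the separated molecules at ωB97M-V/def2-TZVP//B3LYP-D3(BJ)/ma-def2-SVP (with p functions on hydrogen) in a conductor-like polarizable continuum model of dimethyl sulfoxide. The blind forecast of 10.0 kcal/mol for the barrier in electronic energy above the separated molecules at ωB97M-V/def2-TZVP//B3LYP-D3(BJ)/ma-def2-SVP (with p functions on hydrogen) in a conductor-like polarizable continuum model of dimethyl sulfoxide came out 0.3 kcal/mol too low, which counts as a hit. Over the whole step the balance is a reaction energy that comes to 1.9 kcal/mol in electronic energy between the separate, relaxed molecules of the two sides at ωB97M-V/def2-TZVP//B3LYP-D3(BJ)/ma-def2-SVP (with p functions on hydrogen) in a conductor-like polarizable continuum model of dimethyl sulfoxide.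

The geometry of the forming bond is the next question, and the optimised structure has a C9-C3 distance of 1.95 Å at the transition state. The forecast of 2.05 Å for C9-C3 came out 0.10 Å too long, which counts as a hit. Next comes a C9-C3 distance of 1.61 Å at the product end of the path.

The electrons remain to be followed, and by bond order is meant the Wiberg bond order in the IAO basis, by charge the IAO charge, at B3LYP-D3(BJ)/ma-def2-SVP (with p functions on hydrogen). The nucleophilic end of the pair shows a charge of -0.69 e on C9 at the reactant end of the path and a charge of -0.49 e on C9 at the transition state. On the carbonyl side stand a charge of 0.25 e on C3 at the reactant end of the path and a charge of 0.19 e on C3 at the transition state. Between the two molecules, partner A has given up 0.49 e of charge at the transition state, and partner B has taken up 0.49 e of charge at the transition state. The bonds at the saddle point appear as C9-C3 with a bond order of 0.54 at the transition state, C3-O2 with a bond order of 1.38 and C8-C9 with a bond order of 1.08. In terms of progress, C9-C3 has covered 61% of the way to its product bond order. The blind forecast that the transition state would be central does not hold: the transition state is late.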